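I look at the drawing: `c1ccc([CH2:7][S:8][S@@:1](c2ccco2)=[O:4])cc1>>c1coc([S:1][OH:4])c1.c1ccc([CH:7]=[S:8])cc1`.

The forecaster thought the sulfinyl oxygen O4 would pluck the benzylic hydrogen H7 from C7. As drawn, from left to right, this step is a syn elimination of a thiosulfinate over five centres, giving a thiocarbonyl compound and a sulfenic acid.

I read the atoms off the structures. C7 carries the phenyl ring and H7. S8 joins C7 to S1. S1 carries O4 and the furan ring. H7-O4 forms. H7-C7 breaks. S8-S1 breaks too. C7-S8 rises to a double bond. S1-O4 drops to a single bond. The reacting atoms H7, C7, S8, S1 and O4 form a ring of five at the transition state.

How high should the barrier be? The forecaster reasoned that the phenyl on C7 would help the new double bond by conjugation. It reasoned that the same ring would also weaken the carbon-hydrogen bond. The forecaster thought that the sulfur-sulfur bond is weak, so that its rupture should cost comparatively little. The forecaster argued that O4 is only a moderate base. The hydrogen would also have to travel inside the five-membered ring. The forecaster judged that these opposing effects would set the barrier.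

Now the shape. The forecaster expected H7 to stand roughly midway between C7 and O4 at the saddle point. H7-C7 should be the longer of the two contacts. The forecaster concluded that the transition state would sit centrally between reactant and products, neither early nor late.

I turn to the computed structures and commit to one bond at a time. The bond to C7 comes up now. The calculation has H7-C7 at 1.10 Å at the reactant end of the path and H7-C7 at 1.34 Å at the transition state. The forecast of 1.35 Å for H7-C7 came out 0.01 Å too long, which counts as a hit.

On to the oxygen. The computed path ends with H7-O4 at 0.97 Å at the product end of the path and passes through H7-O4 at 1.26 Å at the transition state. The forecast of 1.25 Å for H7-O4 came out 0.01 Å too short, which counts as a hit.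

The sulfur pair is next. I find S8-S1 at 2.21 Å at the reactant end of the path, then S8-S1 at 2.59 Å at the transition state.

Lengths alone leave me short of a position on the path, so I need a scale. Bond orders are Wiberg bond orders in the IAO basis and charges are IAO charges, at B3LYP-D3(BJ)/def2-SVP. The three bonds in play show a bond order of 0.46 for H7-C7 at the transition state, a bond order of 0.42 for H7-O4 and a bond order of 0.40 for S8-S1. The two bonds between heavy atoms carry a bond order of 1.31 for C7-S8 and a bond order of 1.11 for S1-O4.

How far has each bond come? H7-C7 has covered 50% of the way to its product bond order, and H7-O4 has covered 48% of the way to its product bond order. At the transition state, H7-C7 and H7-O4 are about equally far along. For the sulfur pair, S8-S1 has covered 47% of the way to its product bond order at the transition state. I set the three side by side: on average the three forming and breaking bonds stand at 48% of their change in bond order. The calculation also yields a synchronicity of 0.98 at the transition state. The blind forecast that the transition state would be central holds: the transition state is central.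

Charges next, each atom in the reactant beside the same atom at the saddle point. H7 has a charge of 0.15 e on H7 at the reactant end of the path and a charge of 0.24 e on H7 at the transition state. O4 has a charge of -0.82 e on O4 at the reactant end of the path and a charge of -0.65 e on O4 at the transition state. S1 has a charge of 1.00 e on S1 at the reactant end of the path and a charge of 0.76 e on S1 at the transition state.

That leaves the energy. Unless something else is named, an energy here is an electronic energy at ωB97M-V/def2-TZVP on geometries from B3LYP-D3(BJ)/def2-SVP in the gas phase and a barrier is counted from the reactant at its lowest located minimum. I take the two sides of the reaction now, and the calculation gives a reaction energy of 13.9 kcal/mol at ωB97M-V/def2-TZVP//B3LYP-D3(BJ)/def2-SVP in the gas phase, in electronic energy, between the separate, relaxed molecules of the two sides.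

Does a surrounding medium move the climb? Going from the gas phase to the SMD (solvation model based on density) continuum model of acetonitrile at B3LYP-D3(BJ)/def2-SVP, in electronic energy, moves the barrier, counted from the reactant at its lowest located minimum, by 0.2 kcal/mol: the two values count as about the same. I check one more medium: going from the gas phase to the SMD (solvation model based on density) continuum model of toluene at B3LYP-D3(BJ)/def2-SVP, in electronic energy, moves the barrier, counted from the reactant at its lowest located minimum, by 0.4 kcal/mol: the two values count as about the same.

Now the climb itself, across the levels. On the geometries optimised at B3LYP-D3(BJ)/def2-SVP, the saddle point's and those of the minima on both sides, the barrier in electronic energy above the reactant at its lowest located minimum in the gas phase comes to 16.0 kcal/mol at B3LYP-D3(BJ)/def2-SVP, 20.4 kcal/mol at B3LYP-D3(BJ)/6-31G(d), 23.4 kcal/mol at PBE0-D3(BJ)/def2-TZVP, 23.2 kcal/mol at ωB97X-D/6-311+G(d,p) and 27.9 kcal/mol at ωB97M-V/def2-TZVP. The blind forecast of 28.0 kcal/mol for the barrier in electronic energy above the reactant at its lowest located minimum at ωB97M-V/def2-TZVP//B3LYP-D3(BJ)/def2-SVP in the gas phase came out 0.1 kcal/mol too high, which counts as a hit.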